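If one saddle point can be quoted as several numbers, which of them is the barrier of this step?

Let us begin with the structures: `Br[c:6]1[cH:8][cH:5]o[cH:7]1.C[C:3](c1ncco1)=[S:2]>>C[C@@:3]1(c2ncco2)[C@H:5]2O[C@H:7]([C:6](Br)=[CH:8]2)[S:2]1`. On the left stands a furan ring with bromine on C6. The two carbons next to the ring oxygen are C5 and C7; C7 is bonded to C6, and C5 is bonded to C8, which carries hydrogen. In the other molecule, C3 carries a methyl group and an oxazole ring, and a double bond joins it to S2.

As drawn, from left to right, this step is a hetero-Diels-Alder reaction of a diene with a thiocarbonyl compound.

Compare the two sides. Two bonds form, C5-C3 and C7-S2. C3-S2 drops to a single bond, and so do C5-C8 and C6-C7, while C8-C6 rises to a double bond. A ring of six atoms closes through C3, C5, C8, C6, C7 and S2.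

What is open? How high is the climb to the saddle point? How far does that number move when the energy is taken at another level on the same geometries? And where does the path end?

A barrier is a difference, so it needs a zero, a kind of energy, a level and a medium beside it. In what follows, unless something else is named, barriers are counted from the separated molecules and given in electronic energy, in the gas phase, at ωB97M-V/def2-TZVP//B3LYP-D3(BJ)/def2-SVP. On that footing the step has a barrier that comes to 9.5 kcal/mol above the separated molecules, in electronic energy at ωB97M-V/def2-TZVP//B3LYP-D3(BJ)/def2-SVP in the gas phase. That is the number to call the barrier here, with its convention named.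

Turning to the level, keeping the structures of the saddle point and of the minima on both sides as B3LYP-D3(BJ)/def2-SVP gave them, the barrier in electronic energy above the separated molecules in the gas phase is 7.4 kcal/mol at B3LYP-D3(BJ)/def2-SVP, 7.9 kcal/mol at M06-2X/6-31G(d), 6.4 kcal/mol at PBE0-D3(BJ)/def2-TZVP, 13.3 kcal/mol at ωB97X-D/def2-TZVP and 9.5 kcal/mol at ωB97M-V/def2-TZVP.

Now set the values against the level that produced the geometries. On that reference, in electronic energy in the gas phase, the change from B3LYP-D3(BJ)/def2-SVP to M06-2X/6-31G(d)//B3LYP-D3(BJ)/def2-SVP moves the barrier, counted from the separated molecules, by 0.5 kcal/mol: the two values count as about the same. Next, in electronic energy in the gas phase, the change from B3LYP-D3(BJ)/def2-SVP to PBE0-D3(BJ)/def2-TZVP//B3LYP-D3(BJ)/def2-SVP moves the barrier, counted from the separated molecules, by 1.0 kcal/mol: the two values count as about the same. Then, in electronic energy in the gas phase, the change from B3LYP-D3(BJ)/def2-SVP to ωB97X-D/def2-TZVP//B3LYP-D3(BJ)/def2-SVP raises the barrier, counted from the separated molecules, by 5.9 kcal/mol.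

That leaves the question of where the step leads. The step has a 0.2 kcal/mol reaction energy between the minima at the two ends of the path, in electronic energy at B3LYP-D3(BJ)/def2-SVP in the gas phase. The path closes on a -7.1 kcal/mol reaction energy between the minima at the two ends of the path, in electronic energy at ωB97M-V/def2-TZVP//B3LYP-D3(BJ)/def2-SVP in the gas phase.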